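How high is the barrier of the step below, and what value does it take for each starting point and each level of theory in the calculation?

The structures as drawn are `CCOc1ccc[n:6]c1.COC(=O)[CH2:4][Br:5]>>CCOc1ccc[n+:6]([CH2:4]C(=O)OC)c1.[Br-:5]`. The first molecule is a six-membered ring with one nitrogen atom and one ethoxy group. N6 is that ring nitrogen: it bears no substituent, and one ring carbon stands between it and the carbon that holds the ethoxy group. In the second molecule, C4 is a methylene carbon bonded to Br5 on one side and to the carbonyl carbon of the methyl ester group on the other. On the right of the arrow, N6 carries a positive formal charge and is bonded to C4, while Br5 stands alone as bromide. N6-C4 forms and C4-Br5 breaks in this step.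

As drawn, from left to right, this step is a Menshutkin-type alkylation of an azine at nitrogen by an alkyl halide.

Three questions are open. How high does the saddle point lie? From which starting point is that height counted? What happens to the number when the same geometries meet other levels of theory?

Energies are given in electronic energy at ωB97M-V/def2-TZVP//B3LYP-D3(BJ)/ma-def2-SVP (with p functions on hydrogen) in a conductor-like polarizable continuum model of acetonitrile, unless something else is named, and a barrier is counted from the separated molecules; the geometries were optimised in that medium too. Counted in this way, the step has a barrier in electronic energy above the separated molecules at ωB97M-V/def2-TZVP//B3LYP-D3(BJ)/ma-def2-SVP (with p functions on hydrogen) in a conductor-like polarizable continuum model of acetonitrile that comes to 14.0 kcal/mol.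

The two molecules can also meet in a complex, a minimum at the reactant end of the path and a starting point of its own. From this second zero, the computed path has a barrier in electronic energy above the complex of the two partners at ωB97M-V/def2-TZVP//B3LYP-D3(BJ)/ma-def2-SVP (with p functions on hydrogen) in a conductor-like polarizable continuum model of acetonitrile that comes to 16.8 kcal/mol.

How far apart do the two zeros lie for the geometries' own method? There, counted from the complex of the two partners the barrier in electronic energy at B3LYP-D3(BJ)/ma-def2-SVP (with p functions on hydrogen) in a conductor-like polarizable continuum model of acetonitrile is 4.0 kcal/mol higher than counted from the separated molecules. Keep basis-set superposition in mind: with a double-zeta basis, partners that sit close use each other's basis functions, so the complex and the saddle point both come out a few kcal/mol too low relative to the separated molecules.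

The next question concerns the method alone, with every structure left in place. What does each method make of the one saddle point? In the calculation, with the saddle point and the minima on both sides kept as optimised at B3LYP-D3(BJ)/ma-def2-SVP (with p functions on hydrogen), the barrier in electronic energy above the separated molecules in a conductor-like polarizable continuum model of acetonitrile comes to 6.9 kcal/mol at B3LYP-D3(BJ)/ma-def2-SVP (with p functions on hydrogen), 7.8 kcal/mol at B3LYP-D3(BJ)/def2-TZVP, 10.9 kcal/mol at PBE0-D3(BJ)/def2-TZVP and 14.0 kcal/mol at ωB97M-V/def2-TZVP.

Where does the step lead? It leads to the charged ring with its new substituent on N6, and to bromide. The path shows a -23.9 kcal/mol reaction energy in electronic energy between the minima at the two ends of the path at B3LYP-D3(BJ)/ma-def2-SVP (with p functions on hydrogen) in a conductor-like polarizable continuum model of acetonitrile. The step has a -19.1 kcal/mol reaction energy in electronic energy between the minima at the two ends of the path at ωB97M-V/def2-TZVP//B3LYP-D3(BJ)/ma-def2-SVP (with p functions on hydrogen) in a conductor-like polarizable continuum model of acetonitrile.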